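`O=[S:9]1(=O)[CH2:4][CH:7]=[C:8](F)[C@H:5]1c1ccccc1>>O=[S:9]=O.F/[C:8]([CH:7]=[CH2:4])=[CH:5]/c1ccccc1`

`O=[S:9]1(=O)[CH2:4][CH:7]=[C:8](Cl)[C@H:5]1c1ccccc1>>O=[S:9]=O.Cl/[C:8]([CH:7]=[CH2:4])=[CH:5]/c1ccccc1`

Taken from left to right as drawn, the one reaction is a cheletropic loss of sulfur dioxide from a 3-sulfolene to a diene and so is the other. Both reactions share one framework: each left-hand side holds a single molecule with a five-membered ring of one sulfur and four carbons, two oxygens on the sulfur and a phenyl group on a ring carbon. In the ring of the fluoro member and of the chloro member alike, S9 is bonded to C4 and C5, C4 is a methylene carbon joined to C7, C7 is double-bonded to C8, and C8 is joined to C5, the carbon that carries the phenyl group. Each right-hand side holds two separate molecules: sulfur dioxide, made up of S9 and its two oxygens, and an open-chain diene with the carbon sequence C4, C7, C8, C5, in which C4 is a methylene end. C4-S9 breaks and C5-S9 breaks, which opens the ring. C4-C7 rises to a double bond, C8-C5 rises to a double bond, and C7-C8 drops to a single bond. The one group changed is the halogen, on C8 on each side: fluorine in the fluoro member, chlorine in the chloro member. C8 is an atom whose carbon-carbon bonds change, and it is next to C5, one end of the broken C5-S9.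

At neither level is a structure relaxed again: reactants and products stand as optimised at B3LYP-D3(BJ)/def2-SVP; which member has the lower, that is the more negative, reaction energy is said only for differences above 1.0 kcal/mol; a reaction energy is, for both members, the difference between the separate, relaxed molecules of the two sides, left-hand side subtracted from right-hand side; the four reaction energies are electronic energies, computed for the gas phase. The reaction energies at B3LYP-D3(BJ)/def2-SVP are 3.9 kcal/mol (the fluoro member) and 6.1 kcal/mol (the chloro member); the fluoro member's reaction energy is the lower of the two, by 2.2 kcal/mol. For the reaction energy at B3LYP-D3(BJ)/def2-TZVP the calculation returns 7.7 kcal/mol for the fluoro member and 10.0 kcal/mol for the chloro member: a difference of 2.3 kcal/mol, and the fluoro member lies lower. Run the chloro member's reaction forwards and the fluoro member's backwards, on paper: the energy of that exchange is the chloro member's reaction energy less the fluoro member's. The shifts from B3LYP-D3(BJ)/def2-SVP to B3LYP-D3(BJ)/def2-TZVP are +3.8 kcal/mol (the fluoro member) and +3.9 kcal/mol (the chloro member); that takes the difference from +2.2 kcal/mol to +2.3 kcal/mol: a change of 0.1 kcal/mol. From 293 reactions of this class 397 pairs were formed and counted: one reaction energy shifts by 4.3 kcal/mol and a pair's difference by 0.5 kcal/mol (median sizes); in eight pairs out of ten the difference changes by 1.1 kcal/mol at most; for the 300 pairs that can be ranked at B3LYP-D3(BJ)/def2-SVP, the ranking at B3LYP-D3(BJ)/def2-TZVP is the same in 274, reversed in none and too close to call in 26; that count includes this pair. If the pair is a new one of this class, the difference at B3LYP-D3(BJ)/def2-SVP serves as the estimate at B3LYP-D3(BJ)/def2-TZVP, to within 1.1 kcal/mol eight times out of ten; of the 300 ranked pairs the ranking survives in 274; single reaction energies are shifted at least twice as much, 4.3 kcal/mol against 0.5 kcal/mol in the median; whether either level is right in itself, these counts do not say. Carried over unchanged, this pair's difference would be off by 0.1 kcal/mol, within the 1.1 kcal/mol allowed; and the fluoro member keeps the lower reaction energy from B3LYP-D3(BJ)/def2-SVP to B3LYP-D3(BJ)/def2-TZVP.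

How often such an estimate holds was counted on some computed cases of the class; for further cases it may hold less often.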